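Look at the left-hand ring in `O=c1o[cH:1][cH:3][cH:6][c:2]1F.c1ccc([C:9]#[CH:4])nc1>>O=C1O[C@@H:1]2[CH:3]=[CH:6][C@@:2]1(F)[C:9](c1ccccn1)=[CH:4]2`. C2 carries the fluorine and stands next to the carbonyl carbon, while C1 stands next to the ring oxygen. On the alkyne, C9 carries the pyridine ring, and C4 carries only a hydrogen. Which bonds must change? Two bonds form, C2-C9 and C1-C4, and C9-C4 drops to a double bond. The step drawn here, read from left to right, is a Diels-Alder reaction of a 2-pyrone with an alkyne.

What would you forecast from these structures alone? The forecaster reasoned that the lactone carbonyl leaves the diene electron-poor and that the fluorine on C2 makes that end poorer still. It thought the pyridine ring would activate the alkyne only modestly, and it argued that an alkyne should be a slower partner than an alkene because its linear geometry must bend. The forecaster expected a barrier above that of an activated cycloaddition. For the overall energy, the forecaster reasoned that two new carbon-carbon single bonds should pay well, and that the lost delocalization of the ring should take back part of that gain. It expected a clearly exothermic step that should stop short of being deeply downhill.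

So how high is the saddle point? Barriers are counted from the separated molecules; unless something else is named they are given in electronic energy, in the gas phase, at ωB97M-V/def2-TZVP//B3LYP-D3(BJ)/def2-SVP. The calculation arrives at a barrier of 19.1 kcal/mol in electronic energy above the separated molecules at ωB97M-V/def2-TZVP//B3LYP-D3(BJ)/def2-SVP in the gas phase. The blind forecast of 27.0 kcal/mol for the barrier in electronic energy above the separated molecules at ωB97M-V/def2-TZVP//B3LYP-D3(BJ)/def2-SVP in the gas phase came out 7.9 kcal/mol too high.

Is that the only way to quote this barrier? Step to the next kind of energy and you read a barrier of 19.7 kcal/mol in electronic energy with zero-point energy above the separated molecules at ωB97M-V/def2-TZVP//B3LYP-D3(BJ)/def2-SVP in the gas phase. For enthalpy you find a barrier of 19.4 kcal/mol in enthalpy above the separated molecules at ωB97M-V/def2-TZVP//B3LYP-D3(BJ)/def2-SVP in the gas phase. Next comes the quantity that enters the rate constant: the cost of activation at a given temperature, the gap between the transition state and the chosen starting point once heat and entropy are both counted. The harmonic treatment gives you a barrier of 32.6 kcal/mol in free energy (harmonic, 1 atm) above the separated molecules at ωB97M-V/def2-TZVP//B3LYP-D3(BJ)/def2-SVP in the gas phase. Treat the low modes after Grimme and you have a barrier of 33.7 kcal/mol in free energy (low modes after Grimme, 1 atm) above the separated molecules at ωB97M-V/def2-TZVP//B3LYP-D3(BJ)/def2-SVP in the gas phase. Now change the standard state, and the harmonic treatment gives a barrier of 30.7 kcal/mol in free energy (harmonic, 1 M) above the separated molecules at ωB97M-V/def2-TZVP//B3LYP-D3(BJ)/def2-SVP in the gas phase. The low modes after Grimme then give a barrier of 31.8 kcal/mol in free energy (low modes after Grimme, 1 M) above the separated molecules at ωB97M-V/def2-TZVP//B3LYP-D3(BJ)/def2-SVP in the gas phase.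

So far every count has begun at the separated molecules. What if you start from the complex of the two partners? The climb then comes out as a barrier of 26.0 kcal/mol in electronic energy above the complex of the two partners at ωB97M-V/def2-TZVP//B3LYP-D3(BJ)/def2-SVP in the gas phase. From that same complex, the free-energy count gives a barrier of 28.0 kcal/mol in free energy (harmonic, 1 M) above the complex of the two partners at ωB97M-V/def2-TZVP//B3LYP-D3(BJ)/def2-SVP in the gas phase. Counted from the complex of the two partners the barrier in electronic energy at B3LYP-D3(BJ)/def2-SVP in the gas phase is 9.1 kcal/mol higher than counted from the separated molecules. The depth of the complex is no sharp number here: in a double-zeta basis close partners borrow each other's basis functions, and that lowers both the complex and the transition state by a few kcal/mol against the separated molecules.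

Where does the step lead? The two sides have a reaction energy of -41.8 kcal/mol in electronic energy between the separate, relaxed molecules of the two sides at ωB97M-V/def2-TZVP//B3LYP-D3(BJ)/def2-SVP in the gas phase. The blind forecast of -21.0 kcal/mol for the reaction energy in electronic energy between the separate, relaxed molecules of the two sides at ωB97M-V/def2-TZVP//B3LYP-D3(BJ)/def2-SVP in the gas phase came out 20.8 kcal/mol too high. The path has a reaction energy of -35.0 kcal/mol in electronic energy between the minima at the two ends of the path at ωB97M-V/def2-TZVP//B3LYP-D3(BJ)/def2-SVP in the gas phase. It also has a reaction energy of -31.7 kcal/mol in electronic energy between the minima at the two ends of the path at B3LYP-D3(BJ)/def2-SVP in the gas phase.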